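Start with what is drawn: `O=C(C(F)(F)F)[c:8]1nc[cH:1][n:2][n:4]1.COC(=O)CC[C:9]#[CH:3]>>COC(=O)CC[c:9]1[cH:1]cn[c:8](C(=O)C(F)(F)F)[cH:3]1.[N:2]#[N:4]`. Partner A is `O=C([c:8]1nc[cH:1][n:2][n:4]1)C(F)(F)F`, which bears C1, N2, N4 and C8, and partner B is `[CH:3]#[C:9]CCC(=O)OC`, which bears C3 and C9. Look at the reacting atoms of partner A. Its ring has six atoms, three of them nitrogen. C8 carries the trifluoroacetyl group and C1 carries a hydrogen. These two carbons are linked on one side through N4 and N2, and on the other through the remaining nitrogen and a ring carbon. Now partner B. C3 is the alkyne end with its hydrogen, and C9 carries the chain that ends in the methyl ester group. Which bonds have to change? C8-C3 and C1-C9 form, C8-N4 and N2-C1 break, and N2 and N4 leave as dinitrogen. The step drawn here, read from left to right, is a Diels-Alder reaction of a triazine or pyridazine with an alkyne in which dinitrogen leaves in the same kinetic step. From the saddle point the path followed at this level leads down to the aromatic ring and dinitrogen and passes the bicyclic adduct's geometry without stopping at a minimum.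

That leaves you with questions. How long are these four bonds at the saddle point? Do the two new bonds keep pace with each other? Which partner supplies the electrons? And how high is the climb?

Take the geometry. The optimised structure has C8-C3 at 2.18 Å and C1-C9 at 2.15 Å and C8-N4 at 1.39 Å and N2-C1 at 1.38 Å at the transition state. Compare the ring bonds in partner A: you start from a C8-N4 distance of 1.34 Å at the reactant end of the path and an N2-C1 distance of 1.33 Å.

How far has each bond come? Here charges are IAO charges and bond orders are Wiberg bond orders in the IAO basis. C8-C3 has covered 24% of the way to its product bond order at the transition state, and C1-C9 has covered 25% of the way to its product bond order. Along the path C1-C9 and C8-C3 change together. On the ring side, C8-N4 has covered 16% of the way to its product bond order at the transition state, and N2-C1 has covered 16% of the way to its product bond order. Against the new bonds, along the path C8-N4 lags behind C8-C3, and along the path N2-C1 lags behind C1-C9. What of the two bonds that stay in place and change their order? You find a bond order of 1.64 for N4-N2 at the transition state and a bond order of 2.43 for C3-C9. Where does the saddle point lie between the two ends? The four forming and breaking bonds have made 20% of their change in bond order on average, and the saddle point is early. The path runs in two stages through a single transition state, with no minimum between them.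

Turn to the energies: here the level is B3LYP-D3(BJ)/def2-SVP in the gas phase, energies are told in enthalpy and a barrier is measured from the separated molecules, save where something else is named. Start with the electrons. The gap from the HOMO of partner B to the LUMO of partner A, 4.0 eV, is smaller than the gap from the HOMO of partner A to the LUMO of partner B, 7.3 eV, and partner B has given up 0.10 e of charge at the transition state.

What does the climb cost? The calculation gives a 15.0 kcal/mol barrier at B3LYP-D3(BJ)/def2-SVP in the gas phase, in enthalpy, above the separated molecules. And where does the step end? It ends at a -106.7 kcal/mol reaction energy at B3LYP-D3(BJ)/def2-SVP in the gas phase, in enthalpy, between the separate, relaxed molecules of the two sides.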